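I start with the bonds in `FC(F)(F)[C:3]([CH:6]=[CH2:8])=[CH2:2].O=C[C:4](F)=[CH2:7]>>O=C[C@:4]1(F)[CH2:8][CH:6]=[C:3](C(F)(F)F)[CH2:2][CH2:7]1`. C8-C4 has to form. C2-C7 has to form. Those are the two new bonds, and as drawn the step breaks none. Around them the double bonds move. C6-C3 rises to a double bond. C8-C6 drops to a single bond. C3-C2 drops to a single bond. C4-C7 drops to a single bond. C3 carries the trifluoromethyl group. C4 carries the fluorine and the formyl group. The product ring has six atoms: C4, C8, C6, C3, C2 and C7. The step drawn here, read from left to right, is a Diels-Alder reaction. The transition state is endo, with the formyl group s-cis to the C4-C7 double bond.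

Now I turn to the barrier of this one saddle point. How high is it? Counted from what? Does the number stay put when the method changes on the same geometries? Does it stay put when the medium changes? I take these one at a time, and I fix the convention now. Unless something else is named, an energy here is an electronic energy at ωB97M-V/def2-TZVP on geometries from B3LYP-D3(BJ)/def2-SVP in the gas phase and a barrier is counted from the separated molecules. On that footing the calculation finds a 16.3 kcal/mol barrier at ωB97M-V/def2-TZVP//B3LYP-D3(BJ)/def2-SVP in the gas phase, in electronic energy, above the separated molecules.

That count starts from two separate molecules. The two partners also form a complex, and that minimum is a starting point of its own. From that complex the same saddle point has a 19.3 kcal/mol barrier at ωB97M-V/def2-TZVP//B3LYP-D3(BJ)/def2-SVP in the gas phase, in electronic energy, above the complex of the two partners. How far apart do the two zeros lie? Counted from the complex of the two partners the barrier in electronic energy at B3LYP-D3(BJ)/def2-SVP in the gas phase is 4.7 kcal/mol higher than counted from the separated molecules. Keep basis-set superposition in mind: with a double-zeta basis, partners that sit close use each other's basis functions, so the complex and the saddle point both come out a few kcal/mol too low relative to the separated molecules.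

Now I hold the geometries fixed and change the method alone. The barrier in electronic energy above the separated molecules in the gas phase, always with the saddle point and the minima on both sides as optimised at B3LYP-D3(BJ)/def2-SVP, comes to 8.0 kcal/mol at B3LYP-D3(BJ)/def2-SVP, 11.8 kcal/mol at M06-2X/6-31G(d), 15.4 kcal/mol at M06-2X/def2-TZVP, 9.5 kcal/mol at PBE0-D3(BJ)/def2-TZVP and 16.3 kcal/mol at ωB97M-V/def2-TZVP. Next I take each shift against the level of the geometries. Going from B3LYP-D3(BJ)/def2-SVP to M06-2X/6-31G(d)//B3LYP-D3(BJ)/def2-SVP, in electronic energy in the gas phase, raises the barrier, counted from the separated molecules, by 3.8 kcal/mol. Then, going from B3LYP-D3(BJ)/def2-SVP to M06-2X/def2-TZVP//B3LYP-D3(BJ)/def2-SVP, in electronic energy in the gas phase, raises the barrier, counted from the separated molecules, by 7.4 kcal/mol. And going from B3LYP-D3(BJ)/def2-SVP to PBE0-D3(BJ)/def2-TZVP//B3LYP-D3(BJ)/def2-SVP, in electronic energy in the gas phase, raises the barrier, counted from the separated molecules, by 1.5 kcal/mol.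

Last comes the medium, one solvent at a time. At B3LYP-D3(BJ)/def2-SVP, in electronic energy, a conductor-like polarizable continuum model of acetonitrile in place of the gas phase lowers the barrier, counted from the separated molecules, by 1.1 kcal/mol. Then, at B3LYP-D3(BJ)/def2-SVP, in electronic energy, the SMD (solvation model based on density) continuum model of acetonitrile in place of the gas phase lowers the barrier, counted from the separated molecules, by 2.1 kcal/mol. I move on to the second solvent. At B3LYP-D3(BJ)/def2-SVP, in electronic energy, a conductor-like polarizable continuum model of toluene in place of the gas phase moves the barrier, counted from the separated molecules, by 0.5 kcal/mol: the two values count as about the same. Then, at B3LYP-D3(BJ)/def2-SVP, in electronic energy, the SMD (solvation model based on density) continuum model of toluene in place of the gas phase moves the barrier, counted from the separated molecules, by 0.9 kcal/mol: the two values count as about the same.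

Where does the step lead? The closed ring ends the path. The step carries a -44.8 kcal/mol reaction energy at ωB97M-V/def2-TZVP//B3LYP-D3(BJ)/def2-SVP in the gas phase, in electronic energy, between the minima at the two ends of the path. It also carries a -41.2 kcal/mol reaction energy at B3LYP-D3(BJ)/def2-SVP in the gas phase, in electronic energy, between the minima at the two ends of the path.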